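Take the reaction as drawn, `C[Si](C)(C)[CH:3]=[N+:9]=[N-:2].C[C:6]1=[CH:4]C(=O)OC1=O>>C[Si](C)(C)[C@@H:3]1[N:9]=[N:2][C@:6]2(C)C(=O)OC(=O)[C@H:4]12`, and start with what sits on the reacting atoms. Which groups do you find there? On the left stands a diazo compound, `C[Si](C)(C)[CH:3]=[N+:9]=[N-:2]`. Its carbon, C3, carries one hydrogen and a trimethylsilyl group, and it is joined to N9, the central nitrogen, which carries the formal plus charge. N2, at the end of the chain, carries the formal minus charge. Beside it stands `C[C:6]1=[CH:4]C(=O)OC1=O`, a cyclic anhydride: a five-membered ring of four carbons and one oxygen. Its carbon-carbon double bond runs between C4 and C6. And what does each of those two carbons bear? C6 bears a methyl group and C4 a hydrogen, and each is joined to one carbonyl carbon of the anhydride. The ring oxygen links those two carbonyl carbons. So the two ends of this alkene differ as drawn: methyl on one, hydrogen on the other.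

The step drawn here, read from left to right, is a 1,3-dipolar cycloaddition of a diazo compound to an alkene.

What has to change between the two drawings? Two bonds form. C3-C4 is a new bond, and it joins the carbon with the trimethylsilyl group to the end of the alkene that holds the hydrogen. N2-C6 is the other new bond, and it joins the end nitrogen to the end of the alkene that holds the methyl group. C3-N9 drops to a single bond, and C4-C6 drops to a single bond. What do you have in the product, `C[C@:6]12[N:2]=[N:9][C@@H:3]([Si](C)(C)C)[C@H:4]1C(=O)OC2=O`? A new five-membered ring runs through C3, N9, N2, C6 and C4, with a double bond between N9 and N2 and no formal charges left. This ring shares C4 and C6 with the anhydride ring, which keeps both carbonyl groups and its oxygen. C3 now holds its hydrogen, the trimethylsilyl group, N9 and C4. C6 holds the methyl group, a carbonyl carbon, N2 and C4. C4 holds its hydrogen, the other carbonyl carbon, C3 and C6. And at the saddle point? There the reacting atoms form a ring of five atoms.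

At B3LYP-D3(BJ)/def2-SVP in the gas phase: electronic energies, counted from the complex of the two partners; a bond's progress is the share made of its change in Wiberg bond order between the path's two ends. 15.4 kcal/mol up to the saddle point, -13.8 kcal/mol from end to end of the path. At the saddle point C3-C4 measures 2.13 Å (bond order 0.43) and N2-C6 measures 2.23 Å (bond order 0.31). 38%: so far, on the mean, the two forming bonds have come at the saddle point; over 657 steps of the class, computed alike, the median is 34%, and the middle eight tenths run from 27% to 39%: this step lies at the upper edge of that span, within a point of its end. Up to a reaction energy of -23.3 kcal/mol, their median, these steps make up the more downhill half, with saddle points at a median of 32%; the other half at 37%: in this class the bonds have come less far at the saddle points of the more downhill steps; this step is of the less downhill half. Its class beside two others computed alike, in the order of their median reaction energies; each gives that median and the median of how far the bonds have come at the saddle points: 158 steps of the kind a 1,3-dipolar cycloaddition of an azimine to an alkyne: -51.5 kcal/mol, 30%; this step's own class, 657 steps: -23.3 kcal/mol, 34%; 210 steps of the kind an electrocyclic ring opening of a cyclobutene: -9.5 kcal/mol, 45%. On a next step of this step's class allow for 7 points to either side of the class's median: eight of ten or more of its steps lie within that; less far the more downhill that next step is. For steps of this kind the more reliable ωB97M-V/def2-TZVP puts the reaction energy about 8 kcal/mol lower than B3LYP-D3(BJ)/def2-SVP does, which would make it about -22 kcal/mol for this step. At ωB97M-V/def2-TZVP the median reaction energy for this step's class would be about -31 kcal/mol in place of -23.3 kcal/mol.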